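Start with what the drawing itself settles: `COC(=O)C[N:9](C)C.[CH3:4][Br:5]>>COC(=O)C[N+:9](C)(C)[CH3:4].[Br-:5]`. N9 carries two methyl groups and a methylene, and that methylene bears the ester group. C4 carries three hydrogens and Br5. Two bonds change: N9-C4 forms and C4-Br5 breaks. N9 ends with a formal positive charge, and Br5 leaves as bromide. As drawn, from left to right, this step is a Menshutkin reaction (an amine with an alkyl halide).

What should such a step cost? The forecaster reasoned that the ester group would make the amine a slightly weaker nucleophile. It reasoned that the small methyl carbon and bromide as a good leaving group should make the attack easy. The barrier was expected to sit a little above that of a plain amine. And what should the step release? The forecaster expected a downhill reaction because the new carbon-nitrogen bond should be stronger than the carbon-bromine bond lost. The forecaster argued that the continuum should solvate the ions well. It reasoned that the ester would leave the charged product a little less stable and so temper the energy released.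

Before any number can be trusted, two things have to be known: which kind of energy is meant, and counted from where. Energies are given in electronic energy at ωB97M-V/def2-TZVP//B3LYP-D3(BJ)/ma-def2-SVP (with p functions on hydrogen) in a conductor-like polarizable continuum model of acetonitrile, unless something else is named, and a barrier is counted from the separated molecules; the geometries were optimised in that medium too. For the saddle point the calculation finds an 11.1 kcal/mol barrier in electronic energy above the separated molecules at ωB97M-V/def2-TZVP//B3LYP-D3(BJ)/ma-def2-SVP (with p functions on hydrogen) in a conductor-like polarizable continuum model of acetonitrile. The blind forecast of 22.0 kcal/mol for the barrier in electronic energy above the separated molecules at ωB97M-V/def2-TZVP//B3LYP-D3(BJ)/ma-def2-SVP (with p functions on hydrogen) in a conductor-like polarizable continuum model of acetonitrile was 10.9 kcal/mol too high.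

Is bare electronic energy the right quantity to quote? The first correction to ask about is the zero point, and with it the step has a 12.5 kcal/mol barrier in electronic energy with zero-point energy above the separated molecules at ωB97M-V/def2-TZVP//B3LYP-D3(BJ)/ma-def2-SVP (with p functions on hydrogen) in a conductor-like polarizable continuum model of acetonitrile. Next comes a 12.4 kcal/mol barrier in enthalpy above the separated molecules at ωB97M-V/def2-TZVP//B3LYP-D3(BJ)/ma-def2-SVP (with p functions on hydrogen) in a conductor-like polarizable continuum model of acetonitrile. The free energy of activation is the difference in Gibbs free energy between the saddle point and the starting state, the quantity that enters a rate constant. Here the step carries a 22.9 kcal/mol barrier in free energy (harmonic, 1 atm) above the separated molecules at ωB97M-V/def2-TZVP//B3LYP-D3(BJ)/ma-def2-SVP (with p functions on hydrogen) in a conductor-like polarizable continuum model of acetonitrile. What of the low modes? Their treatment yields a 23.5 kcal/mol barrier in free energy (low modes after Grimme, 1 atm) above the separated molecules at ωB97M-V/def2-TZVP//B3LYP-D3(BJ)/ma-def2-SVP (with p functions on hydrogen) in a conductor-like polarizable continuum model of acetonitrile. And the standard state? Two values answer that: a 21.0 kcal/mol barrier in free energy (harmonic, 1 M) above the separated molecules at ωB97M-V/def2-TZVP//B3LYP-D3(BJ)/ma-def2-SVP (with p functions on hydrogen) in a conductor-like polarizable continuum model of acetonitrile and a 21.6 kcal/mol barrier in free energy (low modes after Grimme, 1 M) above the separated molecules at ωB97M-V/def2-TZVP//B3LYP-D3(BJ)/ma-def2-SVP (with p functions on hydrogen) in a conductor-like polarizable continuum model of acetonitrile.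

From where should the climb be counted at all? The two partners may first meet in a complex, which is a starting point of its own. Counted from there, the computed path has an 11.9 kcal/mol barrier in electronic energy above the complex of the two partners at ωB97M-V/def2-TZVP//B3LYP-D3(BJ)/ma-def2-SVP (with p functions on hydrogen) in a conductor-like polarizable continuum model of acetonitrile. The same complex also gives a 16.2 kcal/mol barrier in free energy (harmonic, 1 atm) above the complex of the two partners at ωB97M-V/def2-TZVP//B3LYP-D3(BJ)/ma-def2-SVP (with p functions on hydrogen) in a conductor-like polarizable continuum model of acetonitrile.

How far apart do the two zeros lie? Counted from the complex of the two partners the barrier in electronic energy at B3LYP-D3(BJ)/ma-def2-SVP (with p functions on hydrogen) in a conductor-like polarizable continuum model of acetonitrile is 2.0 kcal/mol higher than counted from the separated molecules. The depth of the complex is no sharp number here: in a double-zeta basis close partners borrow each other's basis functions, and that lowers both the complex and the transition state by a few kcal/mol against the separated molecules.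

Where does the step lead? The two sides show a -20.8 kcal/mol reaction energy in electronic energy between the separate, relaxed molecules of the two sides at ωB97M-V/def2-TZVP//B3LYP-D3(BJ)/ma-def2-SVP (with p functions on hydrogen) in a conductor-like polarizable continuum model of acetonitrile. The blind forecast of -11.0 kcal/mol for the reaction energy in electronic energy between the separate, relaxed molecules of the two sides at ωB97M-V/def2-TZVP//B3LYP-D3(BJ)/ma-def2-SVP (with p functions on hydrogen) in a conductor-like polarizable continuum model of acetonitrile was 9.8 kcal/mol too high. The path has a -23.4 kcal/mol reaction energy in electronic energy between the minima at the two ends of the path at ωB97M-V/def2-TZVP//B3LYP-D3(BJ)/ma-def2-SVP (with p functions on hydrogen) in a conductor-like polarizable continuum model of acetonitrile. The geometry method gives a -24.8 kcal/mol reaction energy in electronic energy between the minima at the two ends of the path at B3LYP-D3(BJ)/ma-def2-SVP (with p functions on hydrogen) in a conductor-like polarizable continuum model of acetonitrile.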